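Looking at `C[C@@H:7]([OH:3])[CH2:6][O:2][CH:5]=O`, the forecaster thought of a six-membered loop of reacting atoms. That loop can be read off the drawing. H3 sits on O3, O3 on C7, C7 is joined to C6, C6 to O2, and O2 to the formyl carbon C5. In the labelled reaction `C[C@@H:7]([OH:3])[CH2:6][O:2][CH:5]=O>>C[CH:7]=[O:3].[O:2]=[CH2:6].O=[CH2:5]` the molecule falls into three carbonyl compounds: `C[CH:7]=[O:3]` and two molecules of `C=O`. For that to happen C5-H3 forms, O3-H3 breaks, C7-C6 breaks and O2-C5 breaks.

The forecaster pictured the hydrogen moving across the ring while six electrons shift in one motion. It reasoned that two strong single bonds would have to be given up before the new carbonyl groups could pay for them. It argued that the hydrogen would land on a carbon and not on an oxygen, and that the methyl group on C7 would help only a bit. From this the forecaster expected a costly step, dearer than a simple hydrogen-shift fragmentation of this type.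

On the geometry, the forecaster expected the carbon-carbon bond of the ring to be stretched but still holding, since it thought that the growing carbonyl group at C7 would need much of that bond gone. The hydrogen was expected to lie between its two partners and still closer to the oxygen, because the forecaster held that the hydrogen transfer would go along with the heavy atoms. The forecaster reasoned that a climb in energy toward three fragments should keep the transition state from being early, and it thought that the even motion around the ring would keep it from being product-like. It guessed central.

Now to the calculation, starting with the shape of the saddle point. The reacting atoms do form a ring of six, and the calculation gives lengths of 1.27 Å for C5-H3 and 1.37 Å for O3-H3 and 2.31 Å for C7-C6 and 1.55 Å for O2-C5 at the transition state. For reference, the starting molecule has O3-H3 measuring 0.97 Å at the reactant end of the path and C7-C6 measuring 1.53 Å.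

How far has each bond gone at that point? A word on terms: by bond order is meant the Wiberg bond order in the IAO basis, by charge the IAO charge, at B3LYP-D3(BJ)/def2-SVP. The calculation finds that C7-C6 stands at 71% of its change in bond order at the transition state, and that O2-C5 stands at 41% of its change in bond order. Over the whole set, on average the four forming and breaking bonds stand at 58% of their change in bond order. According to the calculation, along the path the bonds change in one stage.

Then the cost. For the energies, the level is ωB97M-V/def2-TZVP//B3LYP-D3(BJ)/def2-SVP in the gas phase and the energies are given in electronic energy, unless something else is named; a barrier is counted from the minimum at the reactant end of the path. The calculation gives a barrier of 99.8 kcal/mol in electronic energy above the minimum at the reactant end of the path at ωB97M-V/def2-TZVP//B3LYP-D3(BJ)/def2-SVP in the gas phase. The three fragments come out with a reaction energy of 46.7 kcal/mol in electronic energy between the minima at the two ends of the path at ωB97M-V/def2-TZVP//B3LYP-D3(BJ)/def2-SVP in the gas phase.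

That leaves the guesses, one at a time. On the hydrogen: the blind forecast of 1.20 Å for O3-H3 at the transition state came out 0.17 Å too short. On the carbon-carbon bond: the forecast of 2.05 Å for C7-C6 came out 0.26 Å too short. On where the saddle point lies: the blind forecast that the transition state would be central holds: this is a central transition state. On the height of the climb: the blind forecast of 52.0 kcal/mol for the barrier in electronic energy above the minimum at the reactant end of the path at ωB97M-V/def2-TZVP//B3LYP-D3(BJ)/def2-SVP in the gas phase came out 47.8 kcal/mol too low.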